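`[CH3:6][OH:4].C[C@H](c1ccoc1)[CH:5]=[O:9]`

The bonds that have to be made are C5-H6 and O9-H4 in the reaction `[CH3:6][OH:4].C[C@H](c1ccoc1)[CH:5]=[O:9]>>[CH2:6]=[O:4].C[C@H](c1ccoc1)[CH2:5][OH:9]`. The bonds that have to be broken are C6-H6 and O4-H4. The step drawn here, read from left to right, is an uncatalysed transfer of two hydrogens from an alcohol to a carbonyl group. The alcohol is methanol, `[CH3:6][OH:4]`, with one carbon, C6, joined to one oxygen, O4. C6 has four single bonds as drawn: three to hydrogens, of which H6 is the one transferred, and one to O4. O4 carries a single hydrogen, H4. The carbonyl partner is the aldehyde `C[C@@H]([CH:5]=[O:9])c1ccoc1`. Its carbonyl carbon C5 is double-bonded to O9 and carries one hydrogen of its own and one carbon substituent. That substituent is a stereogenic carbon bearing a methyl group, a hydrogen and a furan ring, attached through a ring carbon two bonds away from the ring oxygen. The furan ring has five members, four carbons and one oxygen. The stereogenic carbon, the methyl group and the ring carry no labels, and none of their bonds stands among those that change. No atom bears a formal charge on either side. The C6-H6 bond breaks and the new C5-H6 bond forms, so H6 passes from carbon to carbon. The O4-H4 bond breaks and the new O9-H4 bond forms, so H4 passes from oxygen to oxygen. Two bonds thus form and two break. C6-O4 rises to a double bond and C5-O9 drops to a single bond. The products are formaldehyde, `[CH2:6]=[O:4]`, whose new feature is the double bond between C6 and O4, and the primary alcohol `C[C@@H]([CH2:5][OH:9])c1ccoc1`, in which C5 now bears the former H6 and O9 now bears the former H4. Counted from the separated molecules; in this class two molecules meet at the saddle point; all at B3LYP-D3(BJ)/def2-SVP, geometries and harmonic frequencies too, as ideal gases at 298.15 K and 1 atm each. Added here are the changes in zero-point energy and thermal enthalpy and the entropy term, which is minus the temperature times the change in entropy. The barrier goes from 20.9 kcal/mol in electronic energy to 30.9 kcal/mol in free energy: by +10.0 kcal/mol. Two molecules become one unit at the saddle point, so free motion turns into vibration: the entropy term alone comes to +13.3 kcal/mol. Four in five of 91 counted reactions of the class show a correction from +8.9 kcal/mol to +10.4 kcal/mol, median +9.7 kcal/mol; here it lies inside that range. Adding 9.7 kcal/mol to the electronic barrier of each of these reactions gave the one in free energy to within 0.8 kcal/mol in at least four cases in five: the margin to keep. This reaction's own sum, 30.6 kcal/mol, misses the computed 30.9 kcal/mol by 0.3 kcal/mol: inside the margin. B3LYP-D3(BJ)/def2-SVP puts this step's electronic barrier too low: on the same geometries ωB97M-V/def2-TZVP gives 29.8 kcal/mol.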